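`C=C/[CH:7]=[N+:6](\C)[CH2-:2].C[C:3](CC#N)=[CH2:8]`

Exam question: follow the step drawn below along its path, and state where its transition state lies, how high its barrier is and how far its forming bonds have come there.

The ring in which the bonds change has five atoms, C7, N6 and C2 from one reactant and C3 and C8 from the other, and the reaction as drawn is `C=C/[CH:7]=[N+:6](\C)[CH2-:2].C[C:3](CC#N)=[CH2:8]>>C=C[C@@H:7]1[N:6](C)[CH2:2][CH2:8][C@:3]1(C)CC#N`. As drawn, from left to right, this step is a 1,3-dipolar cycloaddition of an azomethine ylide to an alkene.

In `C=C/[CH:7]=[N+:6](/[CH2-:2])C` the three atoms of the dipole stand in a row: C7 is joined to N6, and N6 to C2. C7 carries a vinyl group and one hydrogen, N6 carries a methyl group and the formal positive charge, and C2 is a methylene end with the formal negative charge. In `[CH2:8]=[C:3](C)CC#N` C3 and C8 are the two carbons of the double bond: C3 carries a methyl group and a cyanomethyl group, and C8 is a methylene end.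

Two bonds form, C7-C3 and C2-C8, and they join the ends of the dipole to the two alkene carbons. C7-N6 drops to a single bond, and C3-C8 drops to a single bond. In `C=C[C@@H:7]1[N:6](C)[CH2:2][CH2:8][C@:3]1(C)CC#N` the five atoms make one ring: N6 bears its methyl group, C7 bears the vinyl group, C3 bears the methyl and cyanomethyl groups, and C2 and C8 are ring methylene groups. The cyano group and the vinyl group stand outside the ring. The path followed here is the exo one, with the methyl group on the alkene as reference.

For what comes next, unless something else is named, barriers are counted from the complex of the two partners and given in electronic energy, in the gas phase, at B3LYP-D3(BJ)/def2-SVP, and bond orders are Wiberg bond orders in the IAO basis. The atoms to watch along the path are C7 and C3 on one side, C2 and C8 on the other. In the calculation, the point at 1% of the stretch of the path in which the bonds change has an electronic energy at B3LYP-D3(BJ)/def2-SVP in the gas phase of 1.7 kcal/mol above the complex of the two partners, with 2.90 Å for C7-C3 (bond order 0.06), 2.72 Å for C2-C8 (0.09).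

Where does the transition state lie? The transition state lies at 31% of the stretch of the path in which the bonds change. How high is the barrier to it? The calculation finds a 5.1 kcal/mol barrier in electronic energy above the complex of the two partners at B3LYP-D3(BJ)/def2-SVP in the gas phase. The same structure carries a 7.0 kcal/mol barrier in electronic energy above the complex of the two partners at ωB97M-V/def2-TZVP//B3LYP-D3(BJ)/def2-SVP in the gas phase.

How far have the two forming bonds come at the transition state? At the transition state the two forming bonds stand, on average, at 26% of their change in bond order; under 40% counts as early and over 60% as late, so it is early; the per cent of the stretch measures something else, the place on the way. The path has a single stage.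

Then, for the same pairs of atoms, C7 with C3 and C2 with C8, the point at 77% of the stretch of the path in which the bonds change has an electronic energy at B3LYP-D3(BJ)/def2-SVP in the gas phase of 19.4 kcal/mol below the complex of the two partners, with 2.15 Å for C7-C3 (bond order 0.62), 1.60 Å for C2-C8 (0.94). The path goes on beyond the point at 77% of that stretch: the energy there is still 22.7 kcal/mol above the minimum at the product end of the path. For the step the calculation gives a -42.1 kcal/mol reaction energy in electronic energy between the minima at the two ends of the path at B3LYP-D3(BJ)/def2-SVP in the gas phase. This step's reaction energy is better taken from ωB97M-V/def2-TZVP, which on the same geometries gives -53.2 kcal/mol.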